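Student: What does the step `CC(C)C/[N:7]=[C:2](\C)[CH:5]=[C:9](C)[CH3:3]>>CC(C)C[NH:7]/[C:2](C)=[CH:5]\[C:9](C)=[CH2:3]` cost, and what does its transition state look like?

Tutor: Let us begin where a forecaster began, with nothing but these two structures and the bonds that change. The forecaster reasoned that the hydrogen on C3 would travel to N7 around a closed loop of atoms running over C9, C5 and C2. As drawn, from left to right, this step is a [1,5] sigmatropic shift of hydrogen from a methyl group, cis to the imine carbon and facing the lone pair of nitrogen, to the nitrogen of a 1-azadiene, giving a dienamine.

Now read the drawing with me. H3-C3 breaks and H3-N7 forms. C2-N7 drops to a single bond, and C9-C5 drops to a single bond. C5-C2 rises to a double bond, and C3-C9 rises to a double bond. The isobutyl group stays on N7 on both sides of the arrow, and the methyl groups on C2 and C9 also stay where they are.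

Next comes the question of height. The forecaster reasoned that the electronegative nitrogen with its lone pair would lower the barrier relative to an all-carbon shift. The forecaster argued that losing the strong carbon-nitrogen double bond for a carbon-carbon double bond would leave the step roughly thermoneutral or mildly uphill. The forecaster inferred a figure for the barrier from those two effects.

Then there is the geometry of the saddle point. The forecaster expected the hydrogen to sit roughly midway between C3 and N7. It reasoned that H3-N7 would be a little shorter than H3-C3 because bonds from nitrogen to hydrogen would be intrinsically shorter. The forecaster concluded that a near-thermoneutral step with a symmetric arrangement of atoms should have a central transition state.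

Now let us turn to the calculation and take one thing at a time. Energies are given in electronic energy at M06-2X/def2-TZVP//B3LYP-D3(BJ)/def2-SVP in the gas phase and a barrier is counted from the reactant at its lowest located minimum, unless something else is named. The two ends of the step are the natural place to start, and here the calculation gives a 1.7 kcal/mol reaction energy at M06-2X/def2-TZVP//B3LYP-D3(BJ)/def2-SVP in the gas phase, in electronic energy, between the reactant and the product, each at its lowest located minimum.

A fair question before the height itself is what the surrounding medium does to the climb. Going from the gas phase to the SMD (solvation model based on density) continuum model of acetonitrile at B3LYP-D3(BJ)/def2-SVP, in electronic energy, moves the barrier, counted from the reactant at its lowest located minimum, by 0.2 kcal/mol: the two values count as about the same. For the other medium, going from the gas phase to the SMD (solvation model based on density) continuum model of toluene at B3LYP-D3(BJ)/def2-SVP, in electronic energy, moves the barrier, counted from the reactant at its lowest located minimum, by 0.1 kcal/mol: the two values count as about the same.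

Now for the height. With the saddle point and the minima on both sides kept as optimised at B3LYP-D3(BJ)/def2-SVP, the barrier in electronic energy above the reactant at its lowest located minimum in the gas phase comes to 23.7 kcal/mol at B3LYP-D3(BJ)/def2-SVP, 25.3 kcal/mol at B3LYP-D3(BJ)/def2-TZVP, 27.6 kcal/mol at ωB97M-V/def2-TZVP, 24.9 kcal/mol at ωB97X-D/def2-SVP and 27.0 kcal/mol at M06-2X/def2-TZVP. The blind forecast of 32.0 kcal/mol for the barrier in electronic energy above the reactant at its lowest located minimum at M06-2X/def2-TZVP//B3LYP-D3(BJ)/def2-SVP in the gas phase proved 5.0 kcal/mol too high.

Let us move to the hydrogen, taking the bond that breaks to begin with. The optimised structures have an H3-C3 distance of 1.10 Å at the reactant end of the path and an H3-C3 distance of 1.40 Å at the transition state. The forecast of 1.40 Å for H3-C3 proved exactly right, which counts as a hit.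

On the nitrogen side, the computed path ends with an H3-N7 distance of 1.02 Å at the product end of the path, and the saddle point has an H3-N7 distance of 1.32 Å at the transition state. The forecast of 1.35 Å for H3-N7 proved 0.03 Å too long, which counts as a hit.

Distances tell one part of the story, and electron bookkeeping tells another. The charges are IAO charges and the bond orders are of Wiberg's kind, in the IAO basis, at B3LYP-D3(BJ)/def2-SVP. The migrating hydrogen carries a charge of 0.16 e on H3 at the reactant end of the path and then a charge of 0.21 e on H3 at the transition state. The carbon it leaves carries a charge of -0.39 e on C3 at the reactant end of the path and then a charge of -0.47 e on C3 at the transition state. The nitrogen carries a charge of -0.31 e on N7 at the reactant end of the path and then a charge of -0.29 e on N7 at the transition state.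

The two bonds to hydrogen carry a bond order of 0.45 for H3-N7 and a bond order of 0.45 for H3-C3. Along the carbon chain the calculation has a bond order of 1.31 for C3-C9 and a bond order of 1.30 for C5-C2. The two bonds drawn double in the reactant show a bond order of 1.46 for C9-C5 and a bond order of 1.51 for C2-N7.

That leaves your second question, the look of the transition state. H3-N7 has made 50% of its change in bond order, and H3-C3 has made 53% of its change in bond order. H3-C3 and H3-N7 are about equally far along at the transition state, and the calculation has a synchronicity of 0.97 at the transition state. Along the path the bonds change in one stage. The blind forecast that the transition state would be central holds: this is a central transition state.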